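Look at the ring in `COC(=O)[C:6]1=[C:3](C)[CH2:1][S@@:9](=O)[O:8][CH2:4]1`. You count six ring atoms: C6, C3, C1, S9, O8 and C4. A double bond joins C6 and C3. C3 carries a methyl group, and C6 carries the ester group, here the methoxycarbonyl. C1 is a methylene bonded to the ring sulfur S9, and C4 is a methylene bonded to the ring oxygen O8. S9 also bears a doubly bonded oxygen.

What happens to this ring? Here is the step as drawn: `COC(=O)[C:6]1=[C:3](C)[CH2:1][S@@:9](=O)[O:8][CH2:4]1>>COC(=O)[C:6]([C:3](C)=[CH2:1])=[CH2:4].O=[S:9]=[O:8]`. C1-S9 and C4-O8 break. Sulfur dioxide leaves, and the diene `[CH2:1]=[C:3](C)[C:6](=[CH2:4])C(=O)OC` stays behind. C3-C6 drops to a single bond, while C1-C3, C6-C4 and O8-S9 each rise to a double bond.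

What is changed? The second member, `CCOC(=O)[C:6]1=[C:3](C)[CH2:1][S@@:9](=O)[O:8][CH2:4]1`, is the ethoxycarbonyl compound, with ethyl in place of methyl on the ester oxygen. Where does that sit? The carbonyl carbon stands on C6, and the alkyl group hangs on the oxygen beyond it. The varied group stands on no reacting atom and on no atom next to one.

What would you expect from these structures? The forecaster reasoned that methyl and ethyl would be nearly interchangeable on an ester. It argued that the alkyl chain would sit too remote to touch the breaking bonds. The forecaster expected both esters to behave the same, with a tiny gap between the two barriers.

Unless something else is named, barriers are counted from the reactant at its lowest located minimum and given in electronic energy, in the gas phase, at ωB97M-V/def2-TZVP//B3LYP-D3(BJ)/def2-SVP. The blind forecast that the two barriers would come out about the same does not hold: the barrier in electronic energy above the reactant at its lowest located minimum at ωB97M-V/def2-TZVP//B3LYP-D3(BJ)/def2-SVP in the gas phase for the ethoxycarbonyl member, 22.9 kcal/mol, is higher than that for the methoxycarbonyl member, 20.9 kcal/mol. On the size of the gap, the blind forecast of 0.2 kcal/mol for the gap between the two barriers in electronic energy above the reactant at its lowest located minimum at ωB97M-V/def2-TZVP//B3LYP-D3(BJ)/def2-SVP in the gas phase came out 1.8 kcal/mol too small. Read from one member to the other, the barrier in electronic energy above the reactant at its lowest located minimum at ωB97M-V/def2-TZVP//B3LYP-D3(BJ)/def2-SVP in the gas phase of the ethoxycarbonyl member lies 2.0 kcal/mol above that of the methoxycarbonyl member.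

Now look at each transition state. The ester stands on C6, and C6 is bonded to C4. The bond to ask about is C4-O8, then C1-S9. How far has each come? By bond order is meant the Wiberg bond order in the IAO basis, at B3LYP-D3(BJ)/def2-SVP. At the transition state of the methoxycarbonyl member, C1-S9 and C4-O8 are about equally far along, and C1-S9 and C4-O8 are about equally far along at the transition state of the ethoxycarbonyl member. The transition state is central in both members. Across the pair, the two members are about the same in the mean share of their change in bond order that the two breaking bonds have made, the share of its change in bond order that C1-S9 has made, the share of its change in bond order that C4-O8 has made and the synchronicity, all at the transition state.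

Where does the step end? The reaction energy in electronic energy between the separate, relaxed molecules of the two sides at ωB97M-V/def2-TZVP//B3LYP-D3(BJ)/def2-SVP in the gas phase for the methoxycarbonyl member, 9.9 kcal/mol, is lower than that for the ethoxycarbonyl member, 12.1 kcal/mol.

And how do the two members stand with the energies of the geometry's own method? The barrier in electronic energy above the reactant at its lowest located minimum at B3LYP-D3(BJ)/def2-SVP in the gas phase for the methoxycarbonyl member, 17.4 kcal/mol, is lower than that for the ethoxycarbonyl member, 19.1 kcal/mol.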